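On seeing the two structures, the forecaster thought of a ketene meeting an aldehyde, and it pictured a four-membered lactone ring closing between them. Partner A is `O=[C:9]=[CH:6]F`, which bears C6 and C9, and partner B is `[O:8]=[CH:2]C(F)(F)F`, which bears C2 and O8. As drawn, C6 bears the fluorine and C2 bears the trifluoromethyl group. The two new bonds are C6-C2 and C9-O8.

Which of the two should move first? The forecaster expected C9-O8 to run well ahead of C6-C2. It reasoned that C9 carried the positive end of the ketene's polarization, so O8 should attack there while the terminal carbon C6 closed the ring later.

What should the substituents do to the climb? The forecaster reasoned that the trifluoromethyl group would make O8 a poor nucleophile, and it reasoned that the same group would make C2 a strong electrophile. The fluorine on C6 was thought to make C9 more electrophilic. The forecaster concluded that both partners were electron-poor, so it expected no strong push between them. From the complex, the barrier should then be that of an uncatalysed ketene-carbonyl ring closure.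

What should the saddle point look like? The forecaster expected a fairly short C9-O8 bond and a C6-C2 bond that would still be long. With the ring still far from closed, it expected a central transition state.

How high is the climb? Barriers are counted from the complex of the two partners; unless something else is named they are given in electronic energy, in the gas phase, at ωB97M-V/def2-TZVP//B3LYP-D3(BJ)/def2-SVP. The calculation gives a barrier of 15.2 kcal/mol in electronic energy above the complex of the two partners at ωB97M-V/def2-TZVP//B3LYP-D3(BJ)/def2-SVP in the gas phase. The blind forecast of 27.0 kcal/mol for the barrier in electronic energy above the complex of the two partners at ωB97M-V/def2-TZVP//B3LYP-D3(BJ)/def2-SVP in the gas phase came out 11.8 kcal/mol too high.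

What lies between the two ends of the path? The two partners and the closed ring are separated by a -44.5 kcal/mol reaction energy in electronic energy between the minima at the two ends of the path at ωB97M-V/def2-TZVP//B3LYP-D3(BJ)/def2-SVP in the gas phase.

Where does the carbon-carbon bond stand? The optimised path ends with C6-C2 measuring 1.55 Å at the product end of the path and passes its saddle point with C6-C2 measuring 2.22 Å at the transition state. The forecast of 2.30 Å for C6-C2 came out 0.08 Å too long, which counts as a hit.

And the carbon-oxygen bond? Its corresponding pair of distances is C9-O8 measuring 1.38 Å at the product end of the path and C9-O8 measuring 2.10 Å at the transition state. The forecast of 1.80 Å for C9-O8 came out 0.30 Å too short.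

Where does the charge go on the way up? Charges are IAO charges and bond orders are Wiberg bond orders in the IAO basis, at B3LYP-D3(BJ)/def2-SVP. Between the two molecules, partner A has given up 0.15 e of charge at the transition state, and partner B has taken up 0.15 e of charge at the transition state. On the aldehyde oxygen, the path starts from O8 with a charge of -0.33 e at the reactant end of the path and reaches O8 with a charge of -0.42 e at the transition state. The computed path likewise starts from C2 with a charge of 0.23 e at the reactant end of the path and reaches C2 with a charge of 0.18 e at the transition state.

How far have the bonds come at the saddle point? The forming bonds show a C6-C2 bond order of 0.28 and a C9-O8 bond order of 0.22. The two double bonds of the partners stand at a C6-C9 bond order of 1.35 and a C2-O8 bond order of 1.56. Counted as progress, C6-C2 has covered 30% of the way to its product bond order, and C9-O8 has covered 21% of the way to its product bond order. The forecast that C9-O8 would run well ahead does not hold: by bond order, C6-C2 is further along. On average the two forming bonds stand at 25% of their change in bond order. The blind forecast that the transition state would be central does not hold: the saddle point is early.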